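`C/[N:9]=[C:2](\c1cccc([N+](=O)[O-])c1)[O:3][C:7](C)=O`

N9 carries a methyl group and stands double-bonded to C2. C2 also carries a meta-nitrophenyl ring and O3, and O3 carries the acetyl group whose carbonyl carbon is C7. The nitro group sits on the ring, away from the reacting atoms. The step is drawn as `C/[N:9]=[C:2](\c1cccc([N+](=O)[O-])c1)[O:3][C:7](C)=O>>C[N:9]([C:2](c1cccc([N+](=O)[O-])c1)=[O:3])[C:7](C)=O`. N9-C7 forms and O3-C7 breaks, C2-O3 rises to a double bond and C2-N9 drops to a single bond. The step drawn here, read from left to right, is a Mumm rearrangement.

What should the climb cost? The forecaster pictured a tight concerted shift of the acetyl group from O3 to N9. Such a compact passage should cost energy. The partial loss of conjugation in the reactant should cost energy too. The forecaster reasoned that the meta-nitrophenyl group would make N9 less nucleophilic. That should push the barrier up.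

Where should the step end? The forecaster judged amide-type bonding to be more stable than imidate-type bonding. It reasoned that the nitrogen lone pair of the product would delocalize into two carbonyls. The product should therefore lie below the reactant.

How high is the barrier, then? First the convention: barriers are counted from the reactant at its lowest located minimum; unless something else is named they are given in electronic energy, in the gas phase, at ωB97M-V/def2-TZVP//B3LYP-D3(BJ)/def2-SVP. The saddle point stands at a barrier of 20.1 kcal/mol in electronic energy above the reactant at its lowest located minimum at ωB97M-V/def2-TZVP//B3LYP-D3(BJ)/def2-SVP in the gas phase. The blind forecast of 30.0 kcal/mol for the barrier in electronic energy above the reactant at its lowest located minimum at ωB97M-V/def2-TZVP//B3LYP-D3(BJ)/def2-SVP in the gas phase came out 9.9 kcal/mol too high.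

From where is that climb counted? The minimum at the reactant end of the path offers a second starting point. From that minimum the calculation has a barrier of 16.9 kcal/mol in electronic energy above the minimum at the reactant end of the path at ωB97M-V/def2-TZVP//B3LYP-D3(BJ)/def2-SVP in the gas phase.

What do other levels make of the same structures? The answer begins with all of them side by side: with the saddle point and the minima on both sides kept as optimised at B3LYP-D3(BJ)/def2-SVP, the barrier in electronic energy above the reactant at its lowest located minimum in the gas phase comes to 17.4 kcal/mol at B3LYP-D3(BJ)/def2-SVP, 18.0 kcal/mol at B3LYP-D3(BJ)/6-31G(d), 16.9 kcal/mol at PBE0-D3(BJ)/def2-SVP, 19.5 kcal/mol at ωB97X-D/6-311+G(d,p) and 20.1 kcal/mol at ωB97M-V/def2-TZVP. Three comparisons with the level of the geometry remain. Set against B3LYP-D3(BJ)/def2-SVP, B3LYP-D3(BJ)/6-31G(d)//B3LYP-D3(BJ)/def2-SVP moves the barrier, counted from the reactant at its lowest located minimum, by 0.6 kcal/mol, which counts as about the same, both in electronic energy in the gas phase. The second has the same form: set against B3LYP-D3(BJ)/def2-SVP, PBE0-D3(BJ)/def2-SVP//B3LYP-D3(BJ)/def2-SVP moves the barrier, counted from the reactant at its lowest located minimum, by 0.5 kcal/mol, which counts as about the same, both in electronic energy in the gas phase. The third closes the series: set against B3LYP-D3(BJ)/def2-SVP, ωB97X-D/6-311+G(d,p)//B3LYP-D3(BJ)/def2-SVP raises the barrier, counted from the reactant at its lowest located minimum, by 2.1 kcal/mol, both in electronic energy in the gas phase.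

Where does the step lead? The path ends with a reaction energy in electronic energy between the minima at the two ends of the path at B3LYP-D3(BJ)/def2-SVP in the gas phase that comes to -20.2 kcal/mol. The step has a reaction energy in electronic energy between the minima at the two ends of the path at ωB97M-V/def2-TZVP//B3LYP-D3(BJ)/def2-SVP in the gas phase that comes to -18.7 kcal/mol. The two sides show a reaction energy in electronic energy between the separate, relaxed molecules of the two sides at ωB97M-V/def2-TZVP//B3LYP-D3(BJ)/def2-SVP in the gas phase that comes to -15.5 kcal/mol. The blind forecast of -18.0 kcal/mol for the reaction energy in electronic energy between the separate, relaxed molecules of the two sides at ωB97M-V/def2-TZVP//B3LYP-D3(BJ)/def2-SVP in the gas phase came out 2.5 kcal/mol too low.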